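Which bonds have to be made and broken in `COC[C:4](=[C:7]=[O:9])[C:5](C)=[O:3].CO[C:2]#[CH:8]>>COC[c:4]1[c:7](=[O:9])[cH:8][c:2](OC)[o:3][c:5]1C`?

As drawn, from left to right, this step is a [4+2] cycloaddition of an alpha-oxoketene with an alkyne to a 4H-pyran-4-one.

Two bonds form: O3-C2 and C7-C8. No bond breaks outright, and both molecules stay whole in the product, each contributing its atoms to one new skeleton.

What does each molecule bring? One molecule, `COC[C:4](=[C:7]=[O:9])[C:5](C)=[O:3]`, is the alpha-oxoketene. C4 is double-bonded to C7, and C7 is double-bonded to O9: this is the ketene unit. C7 bears nothing beyond C4 and O9. C4 also bears a methoxymethyl group and the carbonyl carbon C5. C5 holds a methyl group and is double-bonded to the oxygen O3.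

The other molecule, `[CH:8]#[C:2]OC`, is an alkyne with a triple bond between C2 and C8. C2 bears a methoxy group, and C8 bears a hydrogen.

Which atom meets which? The carbonyl oxygen O3 joins C2, the alkyne carbon with the methoxy group. The ketene carbon C7 joins C8, the alkyne carbon with the hydrogen.

What becomes of the bonds already present? O3-C5 drops to a single bond. C4-C7 drops to a single bond as well. C5-C4 rises to a double bond. C2-C8 drops from a triple to a double bond.

What is new in `COC[c:4]1[c:5](C)[o:3][c:2](OC)[cH:8][c:7]1=[O:9]`? A six-membered ring of O3, C2, C8, C7, C4 and C5, closed by the two new bonds, with O3 as its only ring oxygen and O9 outside the ring on C7. The methoxy group stays on C2, the hydrogen on C8, the methoxymethyl group on C4 and the methyl group on C5.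

In this class two molecules meet at the saddle point; level, geometries and harmonic frequencies: B3LYP-D3(BJ)/def2-SVP, gas phase; both barriers count from the separated molecules.

Vibrations keep half a quantum each even at absolute zero: the zero-point energy; its change on the way to the saddle point goes into the barrier.

4.3 kcal/mol in electronic energy, 5.3 kcal/mol with zero-point energy: a correction of +1.0 kcal/mol.

Four in five of 239 counted reactions of the class show a correction from +0.7 kcal/mol to +1.3 kcal/mol, median +1.0 kcal/mol.

What to try on a further reaction of the class: add 1.0 kcal/mol, allow a margin of 0.3 kcal/mol; at least four cases in five stayed inside that.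

For this reaction the sum is 5.3 kcal/mol, the computed barrier 5.3 kcal/mol: a gap of 0.0 kcal/mol, inside the margin.

How often such an estimate holds was counted on some computed cases of the class; for further cases it may hold less often.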